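`C[Si](C)(C)O[C@H:2]([CH2:6][CH:5]=[CH2:4])[CH:8]=[CH2:9]`

Two bonds define this rearrangement as drawn: C4-C9 forms between the two terminal methylene carbons, and C6-C2 breaks between the allylic methylene group and the carbon that carries the silyloxy group. The whole step reads `C[Si](C)(C)O[C@H:2]([CH2:6][CH:5]=[CH2:4])[CH:8]=[CH2:9]>>C[Si](C)(C)O/[CH:2]=[CH:8]/[CH2:9][CH2:4][CH:5]=[CH2:6]`. In the reactant `C[Si](C)(C)O[C@H:2]([CH2:6][CH:5]=[CH2:4])[CH:8]=[CH2:9]`, C2 bears three things besides its hydrogen: the trimethylsilyloxy oxygen, the vinyl group made of C8 and C9, and the allyl chain made of C6, C5 and C4. Two double bonds change places in the drawing. C4-C5 drops to a single bond, and C5-C6 rises to a double bond, so the allyl unit is turned end for end. C8-C9 drops to a single bond, and C2-C8 rises to a double bond, so the product `C[Si](C)(C)O/[CH:2]=[CH:8]/[CH2:9][CH2:4][CH:5]=[CH2:6]` holds a silyl enol ether at one end of the chain and a terminal alkene at the other. The silicon-oxygen and oxygen-carbon bonds stay as they were.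

Six carbon atoms take part, and at the saddle point the reacting atoms form a ring of six atoms in a boat shape. That is what the located structure shows; another shape of the ring was not examined for this case, and nothing is said about one.

The case is of interest in a review for a narrower matter. The saddle point and the minima on both sides were optimised at a single level, and every other level enters as a single point on those structures. How high is the barrier at the level of the geometries, and how far does the number move when the level is exchanged? What part of it belongs to the dispersion term? Does the reaction energy move along?

The convention comes before any energy: the level is B3LYP-D3(BJ)/def2-SVP in the gas phase and the energies are given in electronic energy, unless something else is named; a barrier is counted from the reactant at its lowest located minimum. For the climb from the reactant, the calculation gives a barrier of 38.7 kcal/mol in electronic energy above the reactant at its lowest located minimum at B3LYP-D3(BJ)/def2-SVP in the gas phase. Between the two sides it gives a reaction energy of -2.4 kcal/mol in electronic energy between the separate, relaxed molecules of the two sides at B3LYP-D3(BJ)/def2-SVP in the gas phase.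

The same functional can be taken with its correction term removed, and the calculation then gives a barrier of 41.4 kcal/mol in electronic energy above the reactant at its lowest located minimum at B3LYP/def2-SVP//B3LYP-D3(BJ)/def2-SVP in the gas phase. According to the calculation, at B3LYP-D3(BJ)/def2-SVP, in electronic energy, the D3(BJ) dispersion term lowers the barrier, counted from the reactant at its lowest located minimum, by 2.6 kcal/mol. The reaction energy found there is a reaction energy of -4.5 kcal/mol in electronic energy between the separate, relaxed molecules of the two sides at B3LYP/def2-SVP//B3LYP-D3(BJ)/def2-SVP in the gas phase.

The next level changes both functional and basis set, and the calculation gives a barrier of 41.1 kcal/mol in electronic energy above the reactant at its lowest located minimum at PBE0-D3(BJ)/def2-TZVP//B3LYP-D3(BJ)/def2-SVP in the gas phase. As the calculation has it, going from B3LYP-D3(BJ)/def2-SVP to PBE0-D3(BJ)/def2-TZVP//B3LYP-D3(BJ)/def2-SVP, in electronic energy in the gas phase, raises the barrier, counted from the reactant at its lowest located minimum, by 2.3 kcal/mol. With it comes a reaction energy of -2.7 kcal/mol in electronic energy between the separate, relaxed molecules of the two sides at PBE0-D3(BJ)/def2-TZVP//B3LYP-D3(BJ)/def2-SVP in the gas phase.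

The remaining functional returns to the basis set of the geometries, and the calculation gives a barrier of 47.0 kcal/mol in electronic energy above the reactant at its lowest located minimum at ωB97X-D/def2-SVP//B3LYP-D3(BJ)/def2-SVP in the gas phase. The accompanying value is a reaction energy of -2.7 kcal/mol in electronic energy between the separate, relaxed molecules of the two sides at ωB97X-D/def2-SVP//B3LYP-D3(BJ)/def2-SVP in the gas phase. For the barrier, the calculation finds that going from B3LYP-D3(BJ)/def2-SVP to ωB97X-D/def2-SVP//B3LYP-D3(BJ)/def2-SVP, in electronic energy in the gas phase, raises the barrier, counted from the reactant at its lowest located minimum, by 8.3 kcal/mol.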